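In `C[C@H:7]1[O:8][C:5](=O)[CH2:6][CH:1]=[C:3]1c1ccccc1F` a methyl group and a hydrogen sit on C7, which is bonded to the ring oxygen O8 and to the alkene carbon C3. C3 bears a phenyl ring with fluorine on the ring carbon next to the point of attachment, and its alkene partner C1 bears one hydrogen. C6, a methylene carbon, stands between C1 and the carbonyl carbon C5, and C5 is bonded to O8. The ring of the reactant has six members, and it is a cyclic ester. C7 is a stereocentre as drawn. The step as drawn is `C[C@H:7]1[O:8][C:5](=O)[CH2:6][CH:1]=[C:3]1c1ccccc1F>>C/[CH:7]=[C:3](\c1ccccc1F)[CH:1]=[CH2:6].O=[C:5]=[O:8]`. As drawn, from left to right, this step is a retro-hetero-Diels-Alder loss of carbon dioxide from a 3,6-dihydro-2-pyranone to a diene.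

The product side holds two molecules. One is `O=[C:5]=[O:8]`, made up of C5, O8 and the former carbonyl oxygen. The other is the open-chain diene `[CH2:6]=[CH:1]/[C:3](=[CH:7]/C)c1ccccc1F`, with its two carbon-carbon double bonds joined through C1-C3. C6-C5 breaks, and C7-O8 breaks; these two cuts open the ring and release the small molecule. No bond forms between atoms that stand unbonded in the reactant. O8-C5 rises to a double bond. C3-C7 rises to a double bond, C6-C1 rises to a double bond, and C1-C3 drops to a single bond. C6 becomes the methylene end of the diene, with two hydrogens. C7 becomes an alkene carbon bearing the methyl group and one hydrogen, and the stereocentre there is gone. Across C3-C7 the drawn product has the methyl group and the fluorophenyl ring on the same side.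

By reaction energy is meant the difference between the separate, relaxed molecules of the two sides; the comparison is of electronic energies in the gas phase; one set of geometries, optimised at B3LYP-D3(BJ)/def2-SVP, serves both levels. This step's reaction energy is -0.2 kcal/mol at B3LYP/def2-SVP and 3.9 kcal/mol at B3LYP-D3(BJ)/def2-SVP; that is a shift of +4.1 kcal/mol; so the reaction energy changes sign with the level. Within the class, over 492 counted steps, the shift has a median of +4.3 kcal/mol, eight of ten from +3.6 kcal/mol to +5.9 kcal/mol; this step, one of those counted, lies inside that span. As to a further step of the class, the class's rule gives that step's reaction energy at B3LYP-D3(BJ)/def2-SVP as the one at B3LYP/def2-SVP plus 4.3 kcal/mol, give or take 1.6 kcal/mol, that span's farthest reach from its median; that margin is on the change of level alone. On this step: -0.2 kcal/mol plus 4.3 kcal/mol gives 4.1 kcal/mol, where B3LYP-D3(BJ)/def2-SVP gives 3.9 kcal/mol; the two values lie 0.2 kcal/mol apart, inside the margin.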